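Which bonds have to be made and broken in `C[C:8](=O)[O:7]/[C:2](C)=[CH:5]\[C:6](C)=[N:9]\CC#N>>C[C:8](=O)[N:9](CC#N)/[C:6](C)=[CH:5]\[C:2](C)=[O:7]`, and what stands on each side of the step?

The step drawn here, read from left to right, is a 1,5-shift of an acyl group from oxygen to nitrogen.

N9-C8 has to be made and O7-C8 has to be broken. The reactant, `C[C:8](=O)[O:7]/[C:2](C)=[CH:5]\[C:6](C)=[N:9]\CC#N`, is an enol ester and an imine in one molecule: O7 links the acetyl carbon C8 to the alkene carbon C2, and the imine nitrogen N9 is bonded to C6. The five atoms O7, C2, C5, C6 and N9 form an open chain, with the acetyl group at its oxygen end. The product, `C[C:2](=[O:7])/[CH:5]=[C:6](/C)[N:9](CC#N)[C:8](C)=O`, is a methyl ketone and an amide in one molecule, with the acetyl group on the nitrogen end of that chain. Along the chain, C2-O7 rises to a double bond, C5-C2 drops to a single bond, C6-C5 rises to a double bond and N9-C6 drops to a single bond. C8 carries a methyl group and a carbonyl oxygen, N9 carries the cyanomethyl group, and C2 and C6 carry one methyl group each. As drawn, O7 and C6 stand cis across the double bond of the reactant between C2 and C5, and N9 and C2 stand cis across the double bond of the product between C6 and C5.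

A reaction energy here is the product side's energy less the reactant side's, taken between the reactant and the product, each at its lowest located minimum; throughout this class one molecule becomes another; a single level serves throughout, B3LYP-D3(BJ)/def2-SVP in the gas phase, for geometries and harmonic frequencies too; each species counts as an ideal gas at 1 atm, 298.15 K. This step has an electronic reaction energy of -10.7 kcal/mol; in free energy it stands at -10.2 kcal/mol: a correction of +0.5 kcal/mol. For the 14,077 computed steps of whatever class in which one molecule becomes another, the largest with 26 non-hydrogen atoms, 0.0 kcal/mol is the median correction, and from -1.7 kcal/mol to +2.8 kcal/mol lie four in five; so a step of no known class is estimated by its electronic reaction energy unchanged, with 2.8 kcal/mol as the margin. Among 156 counted steps of this class the median correction is +1.4 kcal/mol; +0.5 kcal/mol to +2.4 kcal/mol holds four in five; this step's own correction lies at the lower end of that range. The reaction energy in free energy of a further step of this class is estimated by its electronic reaction energy plus 1.4 kcal/mol, the margin being 1.0 kcal/mol, as far as that range reaches from the median; what the margin covers is the correction's spread, not the error of a reaction energy. Here the rule by the count of molecules leaves -10.7 kcal/mol as it stands, and the calculation gives -10.2 kcal/mol: a gap of 0.5 kcal/mol, inside that rule's margin of 2.8 kcal/mol. The class's rule yields -10.7 kcal/mol plus 1.4 kcal/mol, that is -9.3 kcal/mol, and leaves 0.9 kcal/mol to the computed -10.2 kcal/mol: inside the class's margin of 1.0 kcal/mol; on this step the rule by the count of molecules is the closer of the two.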